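Student: How close can one come to the barrier and the saddle-point geometry of this cycloaddition from the drawn structures alone?

Let us begin with what the forecaster had in hand. It saw the two reactants, the product, the list of bonds that change, and the level and medium of the calculation. It saw no energy, no distance, no bond order. The whole reaction is `C=C[C:9]#[N+:4][O-:1].O=C1C=C(Br)C(=O)[CH:8]=[CH:2]1>>C=C[C:9]1=[N:4][O:1][C@@H:2]2C(=O)C=C(Br)C(=O)[C@H:8]12`, and partner A is `C=C[C:9]#[N+:4][O-:1]`, which bears O1, N4 and C9, and partner B is `O=C1[CH:2]=[CH:8]C(=O)C(Br)=C1`, which bears C2 and C8. In the drawing, C9 carries a vinyl group and is triply bonded to N4, which bears the formal positive charge, while O1 bears the negative one. C2 and C8 are the two ends of the ring double bond that has only hydrogens on it; each of them sits next to a carbonyl carbon, and the bromine stands on the other double bond of the six-membered ring. C9-C8 forms and O1-C2 forms, so a new ring made of O1, N4, C9, C8 and C2 closes onto the old one.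

From this the forecaster reasoned that the double bond between C2 and C8 should be poor in electrons, since both carbons stand beside a carbonyl group and the bromine was thought to pull further. It mistook the carbon end of the dipole for the nucleophilic end, which in a nitrile oxide is the oxygen, and so thought that the carbon would act as the nucleophile toward such an alkene. The climb should on that reasoning be easy, but the forecaster assumed that the complex of the partners would already be stabilised and that the quinone would give up some conjugation as its carbons pyramidalise. For the geometry, the forecaster expected unequal forming bonds, with the carbon-carbon contact the tighter one. It reasoned, from the same mistaken premise, that oxygen would be the less nucleophilic end of the dipole, so the carbon-oxygen contact should still be the longer. The forecaster judged that both bonds would still be some way from their final lengths with the quinone only partly pyramidalised, and it concluded that the saddle point should be central.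

Now to the geometry of the optimised saddle point, where the reacting atoms form a ring of five. The carbon-carbon contact comes out as a C9-C8 distance of 2.15 Å at the transition state, and the forecast of 2.18 Å for C9-C8 was 0.03 Å too long, which counts as a hit. For the carbon-oxygen contact the structure shows an O1-C2 distance of 2.23 Å. The forecast of 2.42 Å for O1-C2 was 0.19 Å too long. The ends these contacts are heading for are a C9-C8 distance of 1.53 Å at the product end of the path and an O1-C2 distance of 1.46 Å.

How far have the bonds come at that point? A word on terms: by bond order is meant the Wiberg bond order in the IAO basis, by charge the IAO charge, at B3LYP-D3(BJ)/def2-SVP. In these terms C9-C8 has covered 34% of the way to its product bond order at the transition state, and O1-C2 has covered 27% of the way to its product bond order. Over the pair, the two forming bonds have made 31% of their change in bond order on average. On where the saddle point lies along the path, the blind forecast that the transition state would be central does not hold: the saddle point is early.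

What remains is the height of the climb, and that needs a convention: unless something else is named, an energy here is an electronic energy at PBE0-D3(BJ)/def2-TZVP on geometries from B3LYP-D3(BJ)/def2-SVP in the gas phase, and a barrier is counted from the complex of the two partners. The path between its two minima has a reaction energy in electronic energy between the minima at the two ends of the path at PBE0-D3(BJ)/def2-TZVP//B3LYP-D3(BJ)/def2-SVP in the gas phase that comes to -29.5 kcal/mol. To reach the saddle point the calculation requires a 13.7 kcal/mol barrier in electronic energy above the complex of the two partners at PBE0-D3(BJ)/def2-TZVP//B3LYP-D3(BJ)/def2-SVP in the gas phase. Set against that figure, the blind forecast of 11.5 kcal/mol for the barrier in electronic energy above the complex of the two partners at PBE0-D3(BJ)/def2-TZVP//B3LYP-D3(BJ)/def2-SVP in the gas phase was 2.2 kcal/mol too low.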